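Start with what is drawn, and trust nothing else yet: `C[CH:1]=O.C=[C:2](C)[C:3](=O)O>>C=[C:2](C)[C:1](C)=O.O=[CH:3]O`. C1 carries a methyl group, a doubly bound oxygen and H1. C2 is an alkene carbon that bears a methyl group, with a methylene end as its partner in the double bond. C3, bonded to C2, is the carbon of the carboxyl group. What must change? C3-H1 forms, C2-C1 forms, C1-H1 breaks and C3-C2 breaks. The transition state holds C1, H1, C3 and C2 in a ring of four atoms.

What would one expect from these structures alone? The forecaster reasoned that a ring of four atoms would give poor orbital overlap. It thought that no charge or catalyst would ease the climb. The forecaster judged that these features would decide the height of the barrier. The forecaster mistook H1 for the one part of the aldehyde with donor character, though the carbonyl oxygen, with its lone pairs, is the main donor site. It expected H1 to shift like a hydride toward C3. The forecaster reasoned that C3 would turn tetrahedral and that C3-C2 would weaken. It inferred that C2 would then be able to accept C1. The forecaster concluded that C3-H1 should form before C2-C1. The forecaster judged that the transition state would be late because the hydrogen transfer would be advanced by then. The forecaster pictured a path in two stages: a hydrogen transfer, then the making of C2-C1, through a single saddle point.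

Now to the calculation. What follows is electronic energy at B3LYP-D3(BJ)/def2-SVP in the gas phase wherever nothing else is named, with each barrier counted from the complex of the two partners. Bond orders are Wiberg bond orders in the IAO basis.

Where does the transition state lie? The transition state comes at 44% of the stretch of the path in which the bonds change. At that point, is H1 bound to C1 or to C3? At 44% of the stretch of the path in which the bonds change the electronic energy at B3LYP-D3(BJ)/def2-SVP in the gas phase is 88.1 kcal/mol above the complex of the two partners, with C3-H1 at 1.26 Å (bond order 0.52), C2-C1 at 1.99 Å (0.39), C1-H1 at 1.42 Å (0.33), C3-C2 at 1.82 Å (0.55). Which of the two new bonds has come further there, C3-H1 or C2-C1? At the transition state, C2-C1 is less advanced than C3-H1. And does C1-H1 stand ahead of C2-C1? C1-H1 is further along than C2-C1 at the transition state.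

On the sequence of the two new bonds: the blind forecast that C3-H1 would change before C2-C1 along the path has the numbers leaning its way: they put C3-H1 ahead at the transition state, though not by enough on every measure for a firm call. As for where the saddle point sits, the blind forecast that the transition state would be late does not hold: judged by how far the bond changes have come at the transition state, 51% on average (under 40% early, over 60% late), the transition state is central; the per cent of the stretch says where it lies on the way, which is another measure.

How high is the saddle point above the complex? The calculation gives a barrier in electronic energy above the complex of the two partners at ωB97M-V/def2-TZVP//B3LYP-D3(BJ)/def2-SVP in the gas phase that comes to 93.5 kcal/mol. Beside it stands a barrier in electronic energy above the complex of the two partners at B3LYP-D3(BJ)/def2-SVP in the gas phase that comes to 88.1 kcal/mol. The blind forecast of 60.0 kcal/mol for the barrier in electronic energy above the complex of the two partners at B3LYP-D3(BJ)/def2-SVP in the gas phase was 28.1 kcal/mol too low.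

How many stages does the path pass through? The blind forecast that the path would run in two stages does not hold: the path has a single stage.

And C3-C2 and C2-C1 at the far side of the stretch? At 98% of the stretch of the path in which the bonds change the electronic energy at B3LYP-D3(BJ)/def2-SVP in the gas phase is 28.1 kcal/mol above the complex of the two partners, with C3-H1 at 1.11 Å (bond order 0.86), C2-C1 at 1.60 Å (0.92), C1-H1 at 1.93 Å (0.03), C3-C2 at 2.36 Å (0.06). The point at 98% of that stretch is not the path's end: its energy stands 36.7 kcal/mol above the minimum at the product end of the path. For the whole step the calculation finds a reaction energy in electronic energy between the minima at the two ends of the path at B3LYP-D3(BJ)/def2-SVP in the gas phase that comes to -8.6 kcal/mol.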